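Note to self, on the azide plus alkyne fork. Both paths start from the same pair of molecules, the azide `CS(=O)(=O)[N:8]=[N+:9]=[N-:7]` and the alkyne `[CH:1]#[C:6]C(F)(F)F`. In the azide, N8 carries the methylsulfonyl group, N7 is the terminal nitrogen, and N9 stands between them. In the alkyne, C6 carries the trifluoromethyl group and C1 carries the hydrogen. Each path makes two new bonds between the ends of the nitrogen chain and the two alkyne carbons, and either product has a five-membered ring.

The fork is only in the pairing. The substituted carbon at substituted nitrogen path is drawn as `CS(=O)(=O)[N:8]=[N+:9]=[N-:7].FC(F)(F)[C:6]#[CH:1]>>CS(=O)(=O)[n:8]1[n:9][n:7][cH:1][c:6]1C(F)(F)F`: N8-C6 and N7-C1 form, and the trifluoromethyl carbon ends up bonded to N8. The substituted carbon at terminal nitrogen path is drawn as `CS(=O)(=O)[N:8]=[N+:9]=[N-:7].FC(F)(F)[C:6]#[CH:1]>>CS(=O)(=O)[n:8]1[n:9][n:7][c:6](C(F)(F)F)[cH:1]1`: N8-C1 and N7-C6 form, and the trifluoromethyl carbon ends up bonded to N7.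

Open questions for each path: how far have the new bonds come at the transition state, and does one of them run ahead of its partner? Which pairing has the lower barrier, and by how much? Where do the two transition states differ?

Bond progress needs a definition, and here it is: charges are IAO charges and bond orders are Wiberg bond orders in the IAO basis, at B3LYP-D3(BJ)/def2-SVP. Start with the pairing of N8 and C6. N8-C6 stands at 22% of its change in bond order at the transition state of the substituted carbon at substituted nitrogen path, and N7-C1 stands at 24% of its change in bond order. Does either new bond run out in front here? At the transition state of the substituted carbon at substituted nitrogen path, N7-C1 and N8-C6 are about equally far along.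

Now the other pairing, N8 with C1. N8-C1 stands at 23% of its change in bond order at the transition state of the substituted carbon at terminal nitrogen path, and N7-C6 stands at 22% of its change in bond order. Same question again, same two kinds of bond: N8-C1 and N7-C6 are about equally far along at the transition state of the substituted carbon at terminal nitrogen path. And where do these saddle points stand along their paths? The transition state is early in both paths.

Time for the energies, with one convention to keep in mind: energies are given in electronic energy at ωB97M-V/def2-TZVP//B3LYP-D3(BJ)/def2-SVP in the gas phase and a barrier is counted from the separated molecules, unless something else is named. Both barriers count from the same pair of separated molecules, which makes them directly comparable. Going from the substituted carbon at substituted nitrogen path to the substituted carbon at terminal nitrogen path lowers the barrier in electronic energy above the separated molecules at ωB97M-V/def2-TZVP//B3LYP-D3(BJ)/def2-SVP in the gas phase by 1.7 kcal/mol, from 19.8 kcal/mol to 18.1 kcal/mol. In the calculation, the substituted carbon at terminal nitrogen path is favoured over the substituted carbon at substituted nitrogen path, of the paths computed.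

What differs at the two transition states? Take the nitrogen ends of the chain, beginning with the substituted one. The charge on N8 at the transition state of the substituted carbon at substituted nitrogen path, -0.45 e, and that at the transition state of the substituted carbon at terminal nitrogen path, -0.45 e, are about the same. At the terminal end, the charge on N7 at the transition state of the substituted carbon at terminal nitrogen path, -0.08 e, is more positive than that at the transition state of the substituted carbon at substituted nitrogen path, -0.11 e.

On to the two alkyne carbons. The calculation has a charge of -0.06 e on C6 at the transition state of the substituted carbon at substituted nitrogen path and a charge of -0.16 e on C1. Its rival has a charge of -0.12 e on C1 at the transition state of the substituted carbon at terminal nitrogen path and a charge of -0.12 e on C6.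

And the two products, each with its ring closed? The reaction energy in electronic energy between the separate, relaxed molecules of the two sides at ωB97M-V/def2-TZVP//B3LYP-D3(BJ)/def2-SVP in the gas phase on the substituted carbon at substituted nitrogen path, -64.8 kcal/mol, is higher than that on the substituted carbon at terminal nitrogen path, -70.0 kcal/mol.

One last check, with the method used for the geometries: the barrier in electronic energy above the separated molecules at B3LYP-D3(BJ)/def2-SVP in the gas phase on the substituted carbon at substituted nitrogen path, 12.5 kcal/mol, and that on the substituted carbon at terminal nitrogen path, 12.4 kcal/mol, are about the same.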